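Let us look at which groups stand on the reacting atoms as drawn: `C[C:7](N)([NH2:5])[CH2:8][C:9](N)=[CH2:3]>>N[C:9]([CH3:3])=[CH2:8].[H]/[N:5]=[C:7](\C)N`. C7 carries a methyl group, an amino group and N5, a second amino group, and its fourth neighbour is the methylene carbon C8. Next to C8 stands C9, which carries a third amino group and is double-bonded to the methylene end C3. N5 holds H5.

Reading across the arrow, H5 moves from N5 to C3: the C3-H5 bond forms and the N5-H5 bond breaks. In the same step C7-C8 breaks, C7-N5 rises to a double bond, C9-C8 rises to a double bond, and C3-C9 drops to a single bond. One molecule gives two, `[CH2:8]=[C:9]([CH3:3])N` and `[H]/[N:5]=[C:7](\C)N`. At the saddle point the reacting atoms form a ring of six atoms: H5, N5, C7, C8, C9 and C3.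

We located that saddle point and the minima on both sides at B3LYP-D3(BJ)/def2-SVP, and every other level here is a single point on those geometries. How high is the barrier at the geometry's own level? What do the other levels give for this same saddle point? And what separates the two ends of the path?

For the whole board, energies are given in electronic energy at B3LYP-D3(BJ)/def2-SVP in the gas phase, unless something else is named, and a barrier is counted from the minimum at the reactant end of the path. For this step the calculation finds a barrier in electronic energy above the minimum at the reactant end of the path at B3LYP-D3(BJ)/def2-SVP in the gas phase that comes to 40.8 kcal/mol. Next on the board stands a barrier in electronic energy above the minimum at the reactant end of the path at B3LYP/def2-SVP//B3LYP-D3(BJ)/def2-SVP in the gas phase that comes to 41.6 kcal/mol. The last entry in the row is a barrier in electronic energy above the minimum at the reactant end of the path at ωB97M-V/def2-TZVP//B3LYP-D3(BJ)/def2-SVP in the gas phase that comes to 47.5 kcal/mol.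

Now the two ends of the path. We begin this row with a reaction energy in electronic energy between the minima at the two ends of the path at B3LYP-D3(BJ)/def2-SVP in the gas phase that comes to 2.8 kcal/mol. Beside it we write a reaction energy in electronic energy between the minima at the two ends of the path at B3LYP/def2-SVP//B3LYP-D3(BJ)/def2-SVP in the gas phase that comes to 0.7 kcal/mol. The row closes with a reaction energy in electronic energy between the minima at the two ends of the path at ωB97M-V/def2-TZVP//B3LYP-D3(BJ)/def2-SVP in the gas phase that comes to 4.6 kcal/mol.

How far do the barriers lie from the one at the geometry's own level? We take the dispersion term to start with: at B3LYP-D3(BJ)/def2-SVP, in electronic energy, the D3(BJ) dispersion term moves the barrier, counted from the minimum at the reactant end of the path, by 0.8 kcal/mol, which counts as about the same. Finally, set against B3LYP-D3(BJ)/def2-SVP, ωB97M-V/def2-TZVP//B3LYP-D3(BJ)/def2-SVP raises the barrier, counted from the minimum at the reactant end of the path, by 6.7 kcal/mol, both in electronic energy in the gas phase.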